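Two bonds have to be made in `C1C[C:2](=[CH2:6])[C:9]1=[CH2:7].N#Cc1cccc([CH:5]=[O:8])c1>>N#Cc1cccc([C@H:5]2[CH2:7][C:9]3=[C:2](CC3)[CH2:6][O:8]2)c1`: C7-C5 and C6-O8. What gives way on the other side is double-bond character, with no atom lost. C5-O8 drops to a single bond, C7-C9 drops to a single bond, and C2-C6 drops to a single bond, while C9-C2 rises to a double bond. As drawn, from left to right, this step is a hetero-Diels-Alder reaction of a diene with a heterodienophile. The product keeps the four-membered ring, now with C9-C2 as its double bond, and gains a six-membered ring through C5, C7, C9, C2, C6 and O8. The aryl ring with its cyano group stays on C5.

What has to be known before anyone quotes a barrier for this step? To begin with, where the geometries come from. The saddle point and the minima on both sides were optimised at B3LYP-D3(BJ)/def2-SVP, and every other level here is a single point on those geometries. At the saddle point the reacting atoms form a ring of six atoms, and the transition state is exo. The level is B3LYP-D3(BJ)/def2-SVP in the gas phase, the energies are given in electronic energy and a barrier is counted from the separated molecules, unless something else is named. Two questions stay open. How far does the barrier differ at M06-2X/def2-TZVP, and how far at ωB97X-D/def2-TZVP? And what height does each level give?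

One level at a time, then. In electronic energy in the gas phase, the change from B3LYP-D3(BJ)/def2-SVP to M06-2X/def2-TZVP//B3LYP-D3(BJ)/def2-SVP raises the barrier, counted from the separated molecules, by 4.3 kcal/mol. The second single point faces the same test: in electronic energy in the gas phase, the change from B3LYP-D3(BJ)/def2-SVP to ωB97X-D/def2-TZVP//B3LYP-D3(BJ)/def2-SVP raises the barrier, counted from the separated molecules, by 6.2 kcal/mol.

Those are differences, and a careful reader also asks for the heights behind them. As for the heights, the barrier in electronic energy above the separated molecules in the gas phase, always with the saddle point and the minima on both sides as optimised at B3LYP-D3(BJ)/def2-SVP, comes to 20.4 kcal/mol at B3LYP-D3(BJ)/def2-SVP, 24.7 kcal/mol at M06-2X/def2-TZVP and 26.6 kcal/mol at ωB97X-D/def2-TZVP.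

That leaves the far end of the path. Where does the product lie relative to the separated molecules, and how much does that figure depend on the level? The level of the geometries answers with a -19.3 kcal/mol reaction energy at B3LYP-D3(BJ)/def2-SVP in the gas phase, in electronic energy, between the separate, relaxed molecules of the two sides. The first single point brings a -22.6 kcal/mol reaction energy at M06-2X/def2-TZVP//B3LYP-D3(BJ)/def2-SVP in the gas phase, in electronic energy, between the separate, relaxed molecules of the two sides. The second brings a -20.0 kcal/mol reaction energy at ωB97X-D/def2-TZVP//B3LYP-D3(BJ)/def2-SVP in the gas phase, in electronic energy, between the separate, relaxed molecules of the two sides.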